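Take the step `F[c:9]1nc[cH:3][n:5][n:2]1.FC(F)(F)c1cccc(C[C:8]#[CH:4])c1>>FC(F)(F)c1cccc(C[c:8]2[cH:3]cn[c:9](F)[cH:4]2)c1.[N:5]#[N:2]` and begin with its bonds: C9-C4 forms, C3-C8 forms, C9-N2 breaks and N5-C3 breaks. Where are those atoms in the drawn molecules? In the ring of `F[c:9]1nc[cH:3][n:5][n:2]1`, C9 carries the fluorine and C3 stands opposite it, with N2 and N5 as the two adjacent nitrogens between them on one side. In `[CH:4]#[C:8]Cc1cccc(C(F)(F)F)c1`, C4 is the alkyne carbon that carries hydrogen, and C8 is the alkyne carbon that carries the methylene group, which links it to the benzene ring bearing the trifluoromethyl group. You can now read the result off the drawing: the two alkyne carbons bridge C9 and C3, N2 and N5 leave as `N#N`, and `Fc1cc(Cc2cccc(C(F)(F)F)c2)ccn1` has a new ring of six atoms. The saddle point of this step and the minima on both sides were optimised at B3LYP-D3(BJ)/def2-SVP in the gas phase, and every other level you meet here is a single point on those geometries. The step drawn here, read from left to right, is a Diels-Alder reaction of a triazine or pyridazine with an alkyne in which dinitrogen leaves in the same kinetic step. From the saddle point the path followed at this level leads down to the aromatic ring and dinitrogen; at the bicyclic adduct's geometry, far below the saddle point, it crosses a nearly flat shelf, falling only a little, without stopping at a minimum: on this path cycloaddition and loss of dinitrogen are one step.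

Now you have three questions to ask. How high is the barrier at this saddle point? What does each other level do to that number on the same structures? And what size do the reaction energies have? One convention comes before any number: what follows is electronic energy at B3LYP-D3(BJ)/def2-SVP in the gas phase, with each barrier counted from the separated molecules, wherever nothing else is named. Take the shifts before the barriers, one level at a time. Which way does the number go at the next level on our list? Going from B3LYP-D3(BJ)/def2-SVP to B3LYP/def2-SVP//B3LYP-D3(BJ)/def2-SVP, in electronic energy in the gas phase, raises the barrier, counted from the separated molecules, by 10.4 kcal/mol. And at the level after that? Going from B3LYP-D3(BJ)/def2-SVP to PBE0-D3(BJ)/def2-SVP//B3LYP-D3(BJ)/def2-SVP, in electronic energy in the gas phase, lowers the barrier, counted from the separated molecules, by 3.0 kcal/mol. Our last stop is a level with another basis set too: going from B3LYP-D3(BJ)/def2-SVP to ωB97X-D/def2-TZVP//B3LYP-D3(BJ)/def2-SVP, in electronic energy in the gas phase, raises the barrier, counted from the separated molecules, by 6.9 kcal/mol. Now for the barriers themselves, with the geometry's own level in front and the others in the same order. One set of structures, the saddle point and the minima on both sides as optimised at B3LYP-D3(BJ)/def2-SVP, gives a barrier in electronic energy above the separated molecules in the gas phase of 17.9 kcal/mol at B3LYP-D3(BJ)/def2-SVP, 28.3 kcal/mol at B3LYP/def2-SVP, 14.9 kcal/mol at PBE0-D3(BJ)/def2-SVP and 24.8 kcal/mol at ωB97X-D/def2-TZVP.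

What separates the two sides of the drawn reaction? The calculation gives a reaction energy that comes to -100.3 kcal/mol in electronic energy between the separate, relaxed molecules of the two sides at B3LYP-D3(BJ)/def2-SVP in the gas phase. In the same order of levels, you next meet a reaction energy that comes to -96.6 kcal/mol in electronic energy between the separate, relaxed molecules of the two sides at B3LYP/def2-SVP//B3LYP-D3(BJ)/def2-SVP in the gas phase. Then comes a reaction energy that comes to -101.4 kcal/mol in electronic energy between the separate, relaxed molecules of the two sides at PBE0-D3(BJ)/def2-SVP//B3LYP-D3(BJ)/def2-SVP in the gas phase. The last of the four is a reaction energy that comes to -101.5 kcal/mol in electronic energy between the separate, relaxed molecules of the two sides at ωB97X-D/def2-TZVP//B3LYP-D3(BJ)/def2-SVP in the gas phase.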